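What could the forecaster see? It had the structures, the bonds that change and the question being asked, and it had no number from the calculation. So take the same position and begin with the drawing. In this step, partner A is `C/[N+:5]([O-:9])=[N:8]/c1ccccc1`, which bears N5, N8 and O9, and partner B is `[CH2:3]=[CH2:6]`, which bears C3 and C6.

Look at partner A first. N5 carries the methyl group and O9, and it bears the formal positive charge, while O9 bears the formal negative charge. N5 is double-bonded to N8, and N8 carries the phenyl ring. Partner B is a bare carbon-carbon double bond. Which bonds must form? Two of them, N8-C3 and O9-C6. N8-N5 drops to a single bond, and so does C3-C6. The product holds a ring of five atoms: N5, O9, C6, C3 and N8.

Now follow the forecaster's reasoning from that drawing. It pictured a single cycloaddition event, with partner A acting as a three-atom dipole and N5 as the central atom. What about the barrier? The forecaster thought this dipole a weak one. It reasoned that the oxygen and the phenyl ring would each strengthen the nitrogen-nitrogen double bond (a mistake, since conjugation with them stabilises the dipole but lowers that bond's order), so both ends would be reluctant to give up their pi bonding. It argued that a partner B without any activating group would leave large frontier orbital gaps in both directions. The forecaster inferred its figure for the barrier from these two points.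

And the two new bonds? The forecaster argued that O9 would be the more nucleophilic end, since it would carry the negative charge, and that bonding there would cost no aryl conjugation. The forecaster expected O9-C6 to be the more advanced bond and the shorter one at the transition state. It reasoned that N8-C3 would remain longer, since the phenyl ring would stabilise N8. Finally, the forecaster judged from its barrier and a moderate energy release that the transition state would sit central, roughly midway in bond reorganisation.

Now open the calculation, and start with the geometry. The optimised saddle point has a single imaginary frequency of 483i cm-1, and there you find N8-C3 at 2.08 Å at the transition state. The forecast of 2.25 Å for N8-C3 came out 0.17 Å too long. The second new bond stands with O9-C6 at 1.95 Å. The forecast of 2.05 Å for O9-C6 came out 0.10 Å too long, which counts as a hit. For scale, the finished ring has N8-C3 at 1.47 Å at the product end of the path and O9-C6 at 1.43 Å.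

How far have the bonds come at that point? To answer, you need a measure, and here the charges are IAO charges and the bond orders are of Wiberg's kind, in the IAO basis, at B3LYP-D3(BJ)/def2-SVP. The two new bonds show a bond order of 0.44 for N8-C3 at the transition state and a bond order of 0.46 for O9-C6. The same point has a bond order of 1.27 for N8-N5, a bond order of 1.45 for C3-C6 and a bond order of 1.19 for N5-O9. Now put the new bonds on a scale: N8-C3 has made 44% of its change in bond order, and O9-C6 has made 47% of its change in bond order. The motion across the saddle point involves both of them, and of the stretching of the two forming bonds in the imaginary mode, N8-C3 makes up 53%. O9-C6 and N8-C3 are about equally far along at the transition state, and on average the two forming bonds stand at 46% of their change in bond order at the transition state. Along the path the bonds change in one stage. On the look of the transition state, the blind forecast that the transition state would be central holds: the transition state is central.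

Which way does charge travel on the way there? Partner A has taken up 0.11 e of charge at the transition state, and partner B has given up 0.11 e of charge at the transition state. Look at the two carbons to see where it leaves from. One of them shows -0.27 e on C6 at the reactant end of the path and -0.20 e on C6 at the transition state. The other shows -0.28 e on C3 at the reactant end of the path and -0.28 e on C3 at the transition state.

What does all of this cost? Fix the convention first: barriers are counted from the separated molecules; unless something else is named they are given in electronic energy, in the gas phase, at ωB97M-V/def2-TZVP//B3LYP-D3(BJ)/def2-SVP. Begin with the two ends of the step, where the calculation arrives at a reaction energy in electronic energy between the separate, relaxed molecules of the two sides at ωB97M-V/def2-TZVP//B3LYP-D3(BJ)/def2-SVP in the gas phase that comes to -20.4 kcal/mol. Now split the climb into its parts. Each partner pays to reach its transition-state geometry, and the electronic distortion energy of partner A at B3LYP-D3(BJ)/def2-SVP in the gas phase, 26.6 kcal/mol, is larger than that of partner B, 9.9 kcal/mol. Against that bill stands an electronic interaction energy of -15.9 kcal/mol between the two distorted partners at the transition state at B3LYP-D3(BJ)/def2-SVP in the gas phase. The 26.6 kcal/mol of electronic energy to distort partner A, the 9.9 kcal/mol of electronic energy to distort partner B and the electronic interaction energy of -15.9 kcal/mol between them add up to the barrier of 20.6 kcal/mol in electronic energy above the separated molecules at B3LYP-D3(BJ)/def2-SVP in the gas phase.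

One figure remains, the height of the climb on the convention you have just fixed. The computed answer is a 24.4 kcal/mol barrier in electronic energy above the separated molecules at ωB97M-V/def2-TZVP//B3LYP-D3(BJ)/def2-SVP in the gas phase. The blind forecast of 30.0 kcal/mol for the barrier in electronic energy above the separated molecules at ωB97M-V/def2-TZVP//B3LYP-D3(BJ)/def2-SVP in the gas phase came out 5.6 kcal/mol too high.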